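`C=[C:2]=[N:1]/[CH:4]=[CH:3]\O`

One bond has to be made: C3-C2 forms, joining the carbon that bears the hydroxyl group to the central carbon of the cumulated unit. No bond of the chain is cut. In the reactant `C=[C:2]=[N:1]/[CH:4]=[CH:3]\O` the atoms C2, N1, C4 and C3 stand in a row, C2 doubly bonded to N1 and also to a terminal methylene carbon, N1 singly bonded to C4, and C4 doubly bonded to C3. In the product `C=[C:2]1[N:1]=[CH:4][CH:3]1O` the same row is closed into a ring of four members. C3-C4 drops to a single bond, C4-N1 rises to a double bond, and N1-C2 drops to a single bond. The methylene group keeps its double bond to C2 and stays outside the ring, and the hydroxyl group stays on C3. At the saddle point the reacting atoms form a ring of four atoms. The saddle point and the minima on both sides were optimised at B3LYP-D3(BJ)/def2-SVP in the gas phase; each further level enters as a single point on these geometries.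

How high is the barrier of this ring closure, and what does each level make of it? What does each level give for the reaction energy? A convention is needed before any value is quoted: energies are given in electronic energy at B3LYP-D3(BJ)/def2-SVP in the gas phase, unless something else is named, and a barrier is counted from the minimum at the reactant end of the path. For the closure, with the saddle point and the minima on both sides kept as optimised at B3LYP-D3(BJ)/def2-SVP, the barrier in electronic energy above the minimum at the reactant end of the path in the gas phase comes to 56.4 kcal/mol at B3LYP-D3(BJ)/def2-SVP, 56.4 kcal/mol at B3LYP/def2-SVP and 55.8 kcal/mol at M06-2X/def2-TZVP.

The reaction energies come next, in the same order of levels. At the geometry's own level the closure has a reaction energy of 12.9 kcal/mol in electronic energy between the minima at the two ends of the path at B3LYP-D3(BJ)/def2-SVP in the gas phase. The single point that keeps the basis set yields a reaction energy of 12.5 kcal/mol in electronic energy between the minima at the two ends of the path at B3LYP/def2-SVP//B3LYP-D3(BJ)/def2-SVP in the gas phase. The remaining single point yields a reaction energy of 8.7 kcal/mol in electronic energy between the minima at the two ends of the path at M06-2X/def2-TZVP//B3LYP-D3(BJ)/def2-SVP in the gas phase.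

What remains is the distance of each single-point barrier from that of the geometry's own level. For the first of the two, going from B3LYP-D3(BJ)/def2-SVP to B3LYP/def2-SVP//B3LYP-D3(BJ)/def2-SVP, in electronic energy in the gas phase, moves the barrier, counted from the minimum at the reactant end of the path, by 0.0 kcal/mol, which counts as about the same. For the second, going from B3LYP-D3(BJ)/def2-SVP to M06-2X/def2-TZVP//B3LYP-D3(BJ)/def2-SVP, in electronic energy in the gas phase, moves the barrier, counted from the minimum at the reactant end of the path, by 0.7 kcal/mol, which counts as about the same.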